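Take a look at the groups around the reacting atoms in this reaction: `COC(OC)[N+:2](=[CH2:3])[CH-:1]/[CH:8]=[CH:7]/C>>COC(OC)[N:2]1[CH2:3][C@H:7](C)[CH:8]=[CH:1]1`. As drawn, from left to right, this step is a 1,5-electrocyclisation of a C-vinyl azomethine ylide. What sits at the reacting atoms on the left? N2 carries the positive charge and a carbon bearing two methoxy groups, and it is double-bonded to C3, a methylene end. C1 carries the negative charge and one hydrogen, and it links N2 to the vinyl part. At the far end of that part, C7 bears a methyl group and one hydrogen, and it is double-bonded to C8. What is the molecule on the right? It is neutral, a five-membered ring with one nitrogen and one carbon-carbon double bond. Which bond is new? C3-C7 forms and closes the ring, joining the methylene end to the carbon with the methyl group. And which bonds are gone? None breaks outright. N2-C3 drops to a single bond, C8-C7 drops to a single bond, and C1-C8 rises to a double bond. What has become of the charges? The formal charges on N2 and C1 are gone. And C7? It now holds four different groups, and the product is drawn with one configuration at that stereocentre. By reaction energy is meant the difference between the reactant and the product, each at its lowest located minimum; one set of geometries, optimised at B3LYP-D3(BJ)/def2-SVP, serves both levels; the comparison is of electronic energies in the gas phase. The reaction energy of this step is -40.8 kcal/mol at B3LYP-D3(BJ)/def2-SVP, -38.6 kcal/mol at B3LYP-D3(BJ)/def2-TZVP: a shift of +2.2 kcal/mol. For this class (169 counted steps), the median shift is +2.8 kcal/mol and eight of ten fall between +2.3 kcal/mol and +3.8 kcal/mol; among those counted, this step lies under that span. With a further step of this class in hand, the estimate of the reaction energy at B3LYP-D3(BJ)/def2-TZVP is the value at B3LYP-D3(BJ)/def2-SVP plus 2.8 kcal/mol, usually to within 1.0 kcal/mol (how far that span reaches from its median); the margin tells how well the one level can stand in for the other in this class, not how accurate either is. On this step: -40.8 kcal/mol plus 2.8 kcal/mol gives -38.0 kcal/mol, against -38.6 kcal/mol at B3LYP-D3(BJ)/def2-TZVP, a gap of 0.6 kcal/mol, inside the margin; if the 2.8 kcal/mol is left out, the gap comes to 2.2 kcal/mol; since the margin is the span's longer side, a step beyond the end nearer the median can still lie inside it.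

How often such an estimate holds was counted on some computed cases of the class; for further cases it may hold less often.

With the geometries unchanged, a better level, ωB97M-V/def2-TZVP, gives this step a reaction energy of -49.2 kcal/mol.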